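The forecaster could see the two drawn structures, the list of bonds that change, and the method and medium of the calculation to come. It could see no energy, no length and no bond order. The reactant `[H]/N=[C:6]1\[C:9](=O)N[CH:8]=[C:7]1C` is a ring of five atoms. In it the carbonyl carbon C9 is bonded to C6, which carries the exocyclic imine nitrogen, and to the ring nitrogen. That nitrogen is bonded to C8, C8 is double-bonded to C7, and C7 bears the methyl group and is bonded to C6. The product `C[C:7]([CH:8]1N[C:9]1=O)=[C:6]=N` has a ring of three atoms made of C8, the nitrogen and C9. Outside that ring, C7 is now double-bonded to C6, and C6 keeps its double bond to nitrogen, so two double bonds meet at C6. Read as bond changes, C9-C6 breaks and C9-C8 forms. C6-C7 rises to a double bond, and C7-C8 drops to a single bond. The carbonyl carbon thus moves from one end of the chain C6, C7, C8 to the other, while its bond to the ring nitrogen stays.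

The forecaster reasoned that the reactant has its imine, its carbonyl group and its ring double bond in conjugation with one another. It reasoned that the small ring and the cumulated double bonds would both destabilise the product. The step should therefore cost energy overall, and the forecaster concluded that the barrier would be correspondingly high. From the same argument the forecaster inferred that the transition state would look like the product. The forecaster pictured C9 bridging C6 and C8 with partial bonds to both. The new bond to C8 was expected to be already rather short at that point, and the old bond to C6 was expected to be stretched clearly beyond a single bond. The forecaster thought that the methyl group and the lone pair of the ring nitrogen would help somewhat, but that they could not make up for the cost of the small ring.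

The optimised saddle point comes next. Its reacting atoms C6, C7, C8 and C9 form a ring of four atoms, the path runs in one stage, and the structure has a single imaginary frequency of 601i cm-1. The closing bond starts the geometry: the saddle point has C9-C8 measuring 2.01 Å at the transition state, against C9-C8 measuring 1.48 Å at the product end of the path. The blind forecast of 1.90 Å for C9-C8 at the transition state is 0.11 Å shorter than the calculated value and counts as a hit. The opening bond is found as C9-C6 measuring 1.54 Å at the reactant end of the path, and the saddle point shows C9-C6 measuring 2.44 Å at the transition state. For this distance, the forecast of 2.15 Å for C9-C6 is 0.29 Å shorter than the calculated value.

How far has each bond come in electronic terms? Here bond orders are Wiberg bond orders in the IAO basis and charges are IAO charges, at B3LYP-D3(BJ)/def2-SVP. The analysis yields C9-C8 with a bond order of 0.41 at the transition state and C9-C6 with a bond order of 0.16. Expressed as progress, C9-C8 stands at 44% of its change in bond order, whereas C9-C6 stands at 82% of its change in bond order. The two bonds of the chain appear as C6-C7 with a bond order of 1.54 and C7-C8 with a bond order of 1.21. The imaginary mode has its own distribution: C9-C6 makes up 63% of the stretching of the two forming and breaking bonds in the imaginary mode. For the pair as a whole, on average the two forming and breaking bonds stand at 63% of their change in bond order at the transition state, and the calculation assigns a synchronicity of 0.70 at the transition state. On the place of the saddle point along the path: the blind forecast that the transition state would be late holds: the saddle point is late.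

The energies remain, and their convention is needed: barriers are counted from the minimum at the reactant end of the path; unless something else is named they are given in electronic energy, in the gas phase, at ωB97M-V/def2-TZVP//B3LYP-D3(BJ)/def2-SVP. The two ends of the path are separated by a reaction energy of 56.6 kcal/mol in electronic energy between the minima at the two ends of the path at ωB97M-V/def2-TZVP//B3LYP-D3(BJ)/def2-SVP in the gas phase. The climb was evaluated with three functionals. One of them returns a 94.6 kcal/mol barrier in electronic energy above the minimum at the reactant end of the path at B3LYP-D3(BJ)/def2-SVP in the gas phase. A second puts the saddle point at a 96.9 kcal/mol barrier in electronic energy above the minimum at the reactant end of the path at M06-2X/def2-TZVP//B3LYP-D3(BJ)/def2-SVP in the gas phase. The third yields a 97.8 kcal/mol barrier in electronic energy above the minimum at the reactant end of the path at ωB97M-V/def2-TZVP//B3LYP-D3(BJ)/def2-SVP in the gas phase. Against that value, the blind forecast of 58.0 kcal/mol for the barrier in electronic energy above the minimum at the reactant end of the path at ωB97M-V/def2-TZVP//B3LYP-D3(BJ)/def2-SVP in the gas phase lies 39.8 kcal/mol under the calculated value.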